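`O=[c:6]1[o:5][n:3][c:7](-[c:1]2ccc(-c3ncco3)nc2)[o:8]1>>O=[C:6]=[O:5].c1coc(-c2cc[c:1]([N:3]=[C:7]=[O:8])cn2)n1`

`CC(C)Oc1cc[c:1](-[c:7]2[n:3][o:5][c:6](=O)[o:8]2)cn1>>CC(C)Oc1cc[c:1]([N:3]=[C:7]=[O:8])cn1.O=[C:6]=[O:5]`

The pair shown is made of two reactions of a single class: from left to right as drawn, a loss of carbon dioxide from a dioxazolone to an isocyanate (the Lossen type) each time.

Common to the oxazol-2-yl member and the isopropoxy member is the ring that reacts. The left-hand side of each is one molecule, a pyridine that carries a five-membered dioxazolone ring. Around that ring the atoms run C7, N3, O5, C6, O8 and back to C7, and C7 is attached to the pyridine carbon C1. The right-hand side of each is two molecules: carbon dioxide, made up of C6, O5 and the carbonyl oxygen of the ring, and a pyridine whose C1 bears an isocyanate group, the chain N3, C7, O8.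

The new bond is C1-N3, absent from the left-hand side. C1-C7 breaks, N3-O5 breaks and C6-O8 breaks. C7-O8 rises to a double bond, and O5-C6 rises to a double bond.

The one group that differs is the substituent on the pyridine: an oxazol-2-yl group in the oxazol-2-yl member, an isopropoxy group in the isopropoxy member. The oxazol-2-yl group is joined through its ring carbon between oxygen and nitrogen, the isopropoxy group through its oxygen. On both sides of each reaction the group stands on the pyridine carbon para to C1, next to the pyridine nitrogen. It therefore sits on none of the atoms whose bonds change and next to none of them: three ring bonds separate its carbon from C1.

What is compared throughout is the reaction energy at B3LYP-D3(BJ)/def2-SVP in the gas phase; lower means further towards the negative; at 1.0 kcal/mol or less apart, two reaction energies are too close to call; one definition serves both members: right-hand side less left-hand side, taken between the separate, relaxed molecules of the two sides; reactants and products keep the structures optimised at B3LYP-D3(BJ)/def2-SVP, where their harmonic frequencies are computed as well; in the free energies the temperature is 298.15 K and each molecule is an ideal gas at 1 atm; one molecule ends as two in both reactions: translation and rotation are gained at the cost of vibration, a gain of entropy that the free energy counts and the electronic energy does not.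

The reaction energies in electronic energy are -42.0 kcal/mol (the oxazol-2-yl member) and -39.4 kcal/mol (the isopropoxy member); the two differ by 2.6 kcal/mol, with the oxazol-2-yl member the lower.

For the reaction energy in free energy the calculation returns -56.0 kcal/mol for the oxazol-2-yl member and -53.6 kcal/mol for the isopropoxy member; the difference comes to 2.4 kcal/mol, and the lower value belongs to the oxazol-2-yl member.

The difference, the isopropoxy member's reaction energy less the oxazol-2-yl member's, is what a formal exchange would cost or give: the isopropoxy member's reaction forwards together with the oxazol-2-yl member's backwards.

As the kind of energy changes, the oxazol-2-yl member's reaction energy shifts by -14.0 kcal/mol, the isopropoxy member's by -14.2 kcal/mol; the difference was +2.6 kcal/mol and becomes +2.4 kcal/mol: a change of 0.2 kcal/mol.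

From 190 reactions of this class 269 pairs were formed and counted: signs aside, the median is 14.1 kcal/mol for a reaction energy's shift and 0.3 kcal/mol for a difference's change, and 0.6 kcal/mol bounds the change in eight pairs out of ten; for the 104 pairs that can be ranked in electronic energy, the ranking in free energy is the same in 93, reversed in none and too close to call in 11; this pair is part of that count.

Looking ahead to the next pair of this class, take the difference in free energy to be its value in electronic energy: within 0.6 kcal/mol of that value eight times out of ten; of the 104 ranked pairs the ranking survives in 93; the 0.3 kcal/mol of a difference compares with 14.1 kcal/mol for a reaction energy on its own: at least double; the accuracy of the harmonic treatment is not what these counts test.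

Held against that rule, this pair's difference changes by 0.2 kcal/mol, within the rule's 0.6 kcal/mol; and the oxazol-2-yl member keeps the lower reaction energy from electronic energy to free energy.

How often such an estimate holds was counted on some computed cases of the class; for further cases it may hold less often.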